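Note to self, on what "the barrier" means for one saddle point. The ether `C/[CH:12]=[CH:6]/[CH2:3][O:10][c:7]1[cH:2][cH:1][c:11](OC(=O)OC)[cH:8][cH:13]1` has a six-membered benzene ring with two oxygens para to each other. C11 carries the methyl carbonate group. C7 carries O10, and O10 carries the methylene carbon C3. C3 is bonded to C6, C6 is double-bonded to C12, and C12 bears a methyl group. C2 is a ring carbon with one hydrogen, right beside C7. As drawn, from left to right, this step is a Claisen-type [3,3]-sigmatropic rearrangement of an allyl vinyl or allyl aryl ether, sulfide or amine. C2-C12 forms and O10-C3 breaks. C7-O10 rises to a double bond, C3-C6 rises to a double bond and C6-C12 drops to a single bond. The end point is `[CH2:3]=[CH:6][C@@H:12](C)[C@@H:2]1[CH:1]=[C:11](OC(=O)OC)[CH:8]=[CH:13][C:7]1=[O:10]`. The six atoms C2, C7, O10, C3, C6 and C12 make up the ring of the chair transition state.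

The forecaster reasoned that the cost of disturbing the benzene ring should govern the barrier. It expected the new carbon-carbon bond and the growing carbonyl to pay back only part of that cost. The forecaster judged that the carbonate group on C11 would do little at C2. It expected the methyl group on C12 to add a small cost and to stabilise partial positive character there. For the reaction energy, the forecaster pictured a carbon-oxygen bond traded for a carbon-carbon bond. It reasoned that the carbonyl would be very strong. It expected the lost ring stabilisation to claw back much of that gain. The forecaster concluded that the dienone should lie below the ether.

The level is ωB97M-V/def2-TZVP//B3LYP-D3(BJ)/def2-SVP in the gas phase and the energies are given in electronic energy, unless something else is named; a barrier is counted from the reactant at its lowest located minimum. The saddle point comes out with a 38.7 kcal/mol barrier in electronic energy above the reactant at its lowest located minimum at ωB97M-V/def2-TZVP//B3LYP-D3(BJ)/def2-SVP in the gas phase. The blind forecast of 32.0 kcal/mol for the barrier in electronic energy above the reactant at its lowest located minimum at ωB97M-V/def2-TZVP//B3LYP-D3(BJ)/def2-SVP in the gas phase was 6.7 kcal/mol too low.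

Now up through the kinds of energy. Zero-point energy comes in next, and the step then stands at a 37.2 kcal/mol barrier in electronic energy with zero-point energy above the reactant at its lowest located minimum at ωB97M-V/def2-TZVP//B3LYP-D3(BJ)/def2-SVP in the gas phase. For enthalpy, going from electronic energy to enthalpy at B3LYP-D3(BJ)/def2-SVP in the gas phase lowers the barrier, counted from the reactant at its lowest located minimum, by 1.9 kcal/mol. The climb then comes out as a 36.8 kcal/mol barrier in enthalpy above the reactant at its lowest located minimum at ωB97M-V/def2-TZVP//B3LYP-D3(BJ)/def2-SVP in the gas phase.

The free energy of activation is the free-energy gap between the transition state and the reactant, the quantity that sets the rate of the step. The harmonic treatment gives a 38.8 kcal/mol barrier in free energy (harmonic, 1 atm) above the reactant at its lowest located minimum at ωB97M-V/def2-TZVP//B3LYP-D3(BJ)/def2-SVP in the gas phase. Going from electronic energy to free energy (harmonic, 1 atm) at B3LYP-D3(BJ)/def2-SVP in the gas phase moves the barrier, counted from the reactant at its lowest located minimum, by 0.2 kcal/mol, which counts as about the same. With the low modes handled after Grimme, the figure is a 38.1 kcal/mol barrier in free energy (low modes after Grimme, 1 atm) above the reactant at its lowest located minimum at ωB97M-V/def2-TZVP//B3LYP-D3(BJ)/def2-SVP in the gas phase. Changing the standard state brings a 38.8 kcal/mol barrier in free energy (harmonic, 1 M) above the reactant at its lowest located minimum at ωB97M-V/def2-TZVP//B3LYP-D3(BJ)/def2-SVP in the gas phase and a 38.1 kcal/mol barrier in free energy (low modes after Grimme, 1 M) above the reactant at its lowest located minimum at ωB97M-V/def2-TZVP//B3LYP-D3(BJ)/def2-SVP in the gas phase.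

Then the starting point of the count. The minimum at the reactant end of the path is a zero of its own, and from there the calculation has a 36.8 kcal/mol barrier in electronic energy above the minimum at the reactant end of the path at ωB97M-V/def2-TZVP//B3LYP-D3(BJ)/def2-SVP in the gas phase.

Last, the two ends of the step, where the calculation has a reaction energy in electronic energy between the separate, relaxed molecules of the two sides at ωB97M-V/def2-TZVP//B3LYP-D3(BJ)/def2-SVP in the gas phase that comes to 11.2 kcal/mol. The blind forecast of -5.0 kcal/mol for the reaction energy in electronic energy between the separate, relaxed molecules of the two sides at ωB97M-V/def2-TZVP//B3LYP-D3(BJ)/def2-SVP in the gas phase was 16.2 kcal/mol too low.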